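`CC(=O)[C:4]#[N+:2][O-:3].N#C/[CH:1]=[CH:6]/C(F)(F)F`

Ring to keep in view: five atoms, C4, N2, O3, C6 and C1, in `CC(=O)[C:4]#[N+:2][O-:3].N#C/[CH:1]=[CH:6]/C(F)(F)F>>CC(=O)[C:4]1=[N:2][O:3][C@H:6](C(F)(F)F)[C@H:1]1C#N`. The step drawn here, read from left to right, is a 1,3-dipolar cycloaddition of a nitrile oxide to an alkene.

On the left, the nitrile oxide is a chain of three atoms, C4, N2 and O3, with a triple bond C4-N2, a formal plus on N2 and a formal minus on O3. An acetyl group sits on C4. The alkene has its double bond between C1 and C6, with the cyano group on C1 and the trifluoromethyl group on C6, the two drawn trans across C1-C6. On the right stands one neutral molecule, in which that chain and the two alkene carbons are closed up into a single ring. Two bonds are new there. C4-C1 forms, joining the carbon with the acetyl group to the carbon with the cyano group. O3-C6 forms, joining the oxygen to the carbon with the trifluoromethyl group. Nothing is cut in two: no atom leaves either molecule. C4-N2, triple on the left, is drawn as a double bond on the right, and C1-C6 drops to a single bond. The formal charges on N2 and O3 are gone from the drawing. C1 and C6 are stereocentres in the product, each drawn with a defined configuration.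

Throughout this class two molecules become one; a single level serves throughout, B3LYP-D3(BJ)/def2-SVP in the gas phase, for geometries and harmonic frequencies too; both reaction energies are differences between the separate, relaxed molecules of the two sides, product side less reactant side. This step's reaction energy: -41.7 kcal/mol in electronic energy, -38.1 kcal/mol with zero-point energy; the correction is +3.6 kcal/mol. The correction is a change in zero-point energy, the energy that every vibration keeps even at absolute zero: where two molecules join, part of their translation and rotation turns into new vibrations, which add to the product side's zero-point energy. Class aside, over 22,029 computed steps in which two molecules become one, none larger than 28 non-hydrogen atoms, the correction has a median of +4.5 kcal/mol, and four in five lie between +3.4 kcal/mol and +5.6 kcal/mol; for a similar step of a class not counted here: add 4.5 kcal/mol to its electronic reaction energy; margin 1.1 kcal/mol. That margin comes from the classes counted, most of them cycloadditions, and holds less often outside them. Among 1,539 counted steps of this class the median correction is +3.8 kcal/mol; +3.0 kcal/mol to +4.6 kcal/mol holds four in five; this step lies inside that range. The reaction energy with zero-point energy of a further step of this class is estimated by its electronic reaction energy plus 3.8 kcal/mol, the margin being 0.8 kcal/mol, as far as that range reaches from the median; the margins told here describe the correction's spread, not the reaction energy's accuracy. For this step the count of molecules alone leads to -37.2 kcal/mol, the calculation to -38.1 kcal/mol: a gap of 0.9 kcal/mol, inside the count's margin of 1.1 kcal/mol. The class's rule, worked likewise: -41.7 kcal/mol plus 3.8 kcal/mol gives -37.9 kcal/mol, 0.2 kcal/mol from the computed -38.1 kcal/mol, inside the class's margin of 0.8 kcal/mol; the nearer estimate is the class's. For steps of this kind the more reliable ωB97M-V/def2-TZVP puts the electronic reaction energy about 7 kcal/mol lower than B3LYP-D3(BJ)/def2-SVP does, which would make it about -49 kcal/mol for this step.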